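`FC(F)(F)c1ccc([N:9]=[N+:8]=[N-:1])cc1.C[C:2]#[C:5]CO`

Notes to self: aryl azide plus internal alkyne. Start with who sits where. On the azide side, N9 is the nitrogen that carries the benzene ring, and that ring has a trifluoromethyl group on the carbon opposite N9. The chain runs N9, N8, N1, with the formal plus charge drawn on N8 and the formal minus charge on N1, the free end. On the alkyne side, C2 carries a methyl group and C5 carries a hydroxymethyl group, so the two ends of the triple bond differ. The reaction as drawn: `FC(F)(F)c1ccc([N:9]=[N+:8]=[N-:1])cc1.C[C:2]#[C:5]CO>>C[c:2]1[n:9](-c2ccc(C(F)(F)F)cc2)[n:8][n:1][c:5]1CO`.

Now read the labels across the arrow. N9 ends up bonded to C2 and N1 to C5, so the aryl-bearing nitrogen goes to the methyl-bearing carbon and the free end of the azide goes to the carbon with the hydroxymethyl group. Each partner has two different ends, and this step is the orientation with N9-C2 and N1-C5 as the new bonds. Two bonds form in the same step, and no bond breaks outright. Count the product ring as drawn: N9, N8, N1, C5, C2, which makes five atoms, three nitrogens in a row and two carbons, a triazole. In the product the methyl group on C2 stands next to the aryl-bearing N9, and the hydroxymethyl group on C5 stands next to N1. At the saddle point the reacting atoms form a ring of five atoms, and that is the structure the barrier belongs to.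

Energies are electronic, at B3LYP-D3(BJ)/def2-SVP; the barrier is counted from the complex of the two partners; each number in a solvent rests on single points at the gas-phase geometries and is set against the gas phase; 0.5 kcal/mol or less counts as about the same. The calculation finds a barrier of 21.3 kcal/mol in the gas phase for this step. Acetonitrile raises the barrier by 1.1 kcal/mol in the conductor-like model and raises it by 0.2 kcal/mol in SMD: the second counts as about the same as in the gas phase. N9 keeps its benzene ring through the step, and C2 and C5 keep their methyl and hydroxymethyl groups. Toluene raises the barrier by 0.6 kcal/mol in the conductor-like model and lowers it by 0.6 kcal/mol in SMD. The trifluoromethyl group stays on its ring carbon, and no bond at it changes. Acetonitrile and toluene leave the barrier about where the other does, 0.5 kcal/mol apart, both in the conductor-like model. By charge is meant the IAO charge. The labelled atoms are N9, N8 and N1 of the azide chain and C2 and C5 of the alkyne; at them N9-C2 and N1-C5 form, while N9-N8, N8-N1 and C2-C5 lose bond order. At the transition state the labelled atoms bear 0.27 e less charge, signs aside, than at the reactant end of the path. Of every 100 steps computed alike whose labelled atoms bear over 0.10 e less charge, signs aside, at the transition state, acetonitrile in the conductor-like model lowers the barrier in 31, leaves it about the same in 36 and raises it in 33: this step is one of the 33 with the higher barrier; in SMD acetonitrile leaves this step's barrier about the same.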